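The alkyne `[CH:2]#[C:7]Br` has two unlike ends: C2 carries hydrogen and C7 carries bromine. Its partner `Cl[B:3](Cl)[Cl:4]` is boron trichloride, in which B3 bears three chlorine atoms, one of them labelled Cl4. The reaction as drawn is `Br[C:7]#[CH:2].Cl[B:3](Cl)[Cl:4]>>Cl[B:3](Cl)/[CH:2]=[C:7](/Br)[Cl:4]`. As drawn, from left to right, this step is a haloboration of an alkyne, boron and the halogen adding to one side over four centres. The product `Cl[B:3](Cl)/[CH:2]=[C:7](\[Cl:4])Br` is a single molecule, an alkene. Two bonds are new on the product side: C2-B3, which joins boron to the hydrogen-bearing alkyne carbon, and C7-Cl4, which joins the transferred chlorine to the bromine-bearing one. One bond is gone, B3-Cl4, the link that held Cl4 on boron. C2-C7, a triple bond in the alkyne, drops to a double bond in the product. C7 now holds two different halogens, bromine and Cl4, while C2 holds hydrogen and the dichloroboryl group. As drawn, B3 and Cl4 stand cis across C2-C7, and the bromine stands trans to B3. Throughout this class two molecules become one; both reaction energies are taken between the separate, relaxed molecules of the two sides, the reactant side's energy being taken off the product side's; a single level serves throughout, B3LYP-D3(BJ)/def2-SVP in the gas phase, for geometries and harmonic frequencies too. The correction of this step is +2.5 kcal/mol: its reaction energy is -26.5 kcal/mol in electronic energy and -24.0 kcal/mol with zero-point energy. Every vibration keeps some energy even at absolute zero, its zero-point energy; one molecule made from two has more vibrations than the two had together. Over all 22,029 computed steps in which two molecules become one, whatever their class, none larger than 28 non-hydrogen atoms, the corrections centre on a median of +4.5 kcal/mol, with four in five between +3.4 kcal/mol and +5.6 kcal/mol; a step of an unknown class can go by this: add 4.5 kcal/mol to its electronic reaction energy, give or take 1.1 kcal/mol. That margin comes from the classes counted, most of them cycloadditions, and holds less often outside them. In this one class 62 steps are counted: median correction +2.7 kcal/mol, four fifths of them between +2.4 kcal/mol and +3.1 kcal/mol; this step lies inside that range. Knowing the class sharpens the estimate: add 2.7 kcal/mol to the electronic reaction energy of a further step to reach the one with zero-point energy, margin 0.4 kcal/mol, as far as that range reaches from the median; a margin here is on the correction alone, not on the reaction energy's own accuracy. For this step the count of molecules alone leads to -22.0 kcal/mol, the calculation to -24.0 kcal/mol: a gap of 2.0 kcal/mol, outside the count's margin of 1.1 kcal/mol. With the class's median instead, -26.5 kcal/mol plus 2.7 kcal/mol makes -23.8 kcal/mol, 0.2 kcal/mol away from the computed -24.0 kcal/mol, inside the class's margin of 0.4 kcal/mol; on this step the class's rule is the closer of the two.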